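`Clc1cccc([C:2]#[N+:8][CH-:6]/[CH:4]=[CH:7]\[CH3:9])c1`

H9-C9 must break and H9-C2 must form in `Clc1cccc([C:2]#[N+:8][CH-:6]/[CH:4]=[CH:7]\[CH3:9])c1>>Clc1cccc(/[CH:2]=[N:8]/[CH:6]=[CH:4]\[CH:7]=[CH2:9])c1`. The step drawn here, read from left to right, is a [1,6] shift of hydrogen from a methyl group, cis to the dipole on the far carbon of the vinyl group, to the nitrile carbon of a C-vinyl nitrile ylide, giving a 2-azatriene. A sceptic starts by reading the drawing and trusting nothing else. On the left, C9 is a methyl carbon that carries H9 and stands on C7. C7 is double-bonded to C4, C4 is joined to C6, and C6 carries the formal negative charge. C6 is joined to N8, which carries the formal positive charge, and N8 is triple-bonded to C2, the carbon that bears the chlorinated benzene ring. On the right, both formal charges are gone, C2 carries the former H9, and C9 is a methylene end. H9 has to travel from C9 to C2, and the chain between those two carbons runs through C7, C4, C6 and N8 as drawn. One hydrogen moves, yet the drawing asks for changes along the chain as well. In the same step C9-C7 rises to a double bond, C4-C6 rises to a double bond, C7-C4 drops to a single bond, and C2-N8 drops from a triple to a double bond. Distances and energies lie outside a drawing, and those are what has to be checked.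

Two conventions come first. Unless something else is named, an energy here is an electronic energy at B3LYP-D3(BJ)/def2-SVP in the gas phase and a barrier is counted from the minimum at the reactant end of the path. The bond orders are of Wiberg's kind, in the IAO basis.

Start with H9: how far from C2 does it stand near the start of the stretch in which the bonds change, and what bond order ties it to C9? Once 6% of the stretch of the path in which the bonds change lies behind, the electronic energy at B3LYP-D3(BJ)/def2-SVP in the gas phase has come to 4.3 kcal/mol above the minimum at the reactant end of the path; H9-C2 measures 2.09 Å (bond order 0.05), H9-C9 measures 1.11 Å (0.90).

Where, then, does the transition state lie? The transition state comes at 61% of the stretch of the path in which the bonds change. How high does it stand? The climb comes out as a barrier of 10.5 kcal/mol in electronic energy above the minimum at the reactant end of the path at B3LYP-D3(BJ)/def2-SVP in the gas phase. Beside it stands a barrier of 13.5 kcal/mol in electronic energy above the minimum at the reactant end of the path at ωB97M-V/def2-TZVP//B3LYP-D3(BJ)/def2-SVP in the gas phase. Is the word early or late earned here? Early or late is judged here by the bond orders: on average the two forming and breaking bonds have come 42% of their way at the transition state (early under 40%, late over 60%), which makes it central; the place on the way, in per cent of the stretch, is a second measure. The path has a single stage.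

One more check, on H9 again: does C2 now hold it, and what is left of H9-C9? Once 97% of the stretch of the path in which the bonds change lies behind, the electronic energy at B3LYP-D3(BJ)/def2-SVP in the gas phase has come to 6.7 kcal/mol below the minimum at the reactant end of the path; H9-C2 measures 1.10 Å (bond order 0.86), H9-C9 measures 1.98 Å (0.05).

At 97% of that stretch the path is not yet at its end: the energy there lies 11.8 kcal/mol above the minimum at the product end of the path. The calculation gives a -18.5 kcal/mol reaction energy in electronic energy between the minima at the two ends of the path at B3LYP-D3(BJ)/def2-SVP in the gas phase.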